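I read the drawing and nothing else for now. Here is the step: `COc1ccccc1[C:7]1([C:6](=[O:8])[N-:9][Cl:1])CC1>>COc1ccccc1[C:7]1([N:9]=[C:6]=[O:8])CC1.[Cl-:1]`. On the left I see an anion. N9 carries the negative charge, and it also carries Cl1. C6 is a carbonyl carbon, with O8 on it and N9 beside it. C7 is the carbon next to C6. The anion holds a three-membered carbon ring. C7 is one of its members. C7 also bears a benzene ring, and that ring has a methoxy group on the carbon next to the point of attachment. So C7 carries no hydrogen. On the right, C7 is joined to N9, N9 is joined to C6, and C6 still holds O8. Cl1 stands alone as an ion.

The step drawn here, read from left to right, is a Hofmann rearrangement of an N-haloamide anion to an isocyanate and a halide ion.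

I list what must change. C7-N9 forms. C7-C6 breaks. N9-Cl1 breaks. C6-N9 rises to a double bond. So one bond forms and two break. C7 leaves C6 for N9, and it keeps both of its rings.

I fix my terms now. The level is B3LYP-D3(BJ)/ma-def2-SVP (with p functions on hydrogen) in a conductor-like polarizable continuum model of water, the energies are given in electronic energy and a barrier is counted from the minimum at the reactant end of the path, unless something else is named; the geometries were optimised in that medium too. By bond order is meant the Wiberg bond order in the IAO basis.

I watch three bonds on the path: C7-N9, C7-C6 and N9-Cl1. In the calculation, 3% into the stretch of the path in which the bonds change, the electronic energy at B3LYP-D3(BJ)/ma-def2-SVP (with p functions on hydrogen) in a conductor-like polarizable continuum model of water stands at 4.0 kcal/mol above the minimum at the reactant end of the path; C7-N9 is 2.32 Å long (bond order 0.04), C7-C6 is 1.57 Å long (0.86), N9-Cl1 is 1.98 Å long (0.82).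

Where does the transition state lie on this stretch? 35% of the stretch of the path in which the bonds change lies before the transition state.

How high is that saddle point? The calculation gives a 12.6 kcal/mol barrier at B3LYP-D3(BJ)/ma-def2-SVP (with p functions on hydrogen) in a conductor-like polarizable continuum model of water, in electronic energy, above the minimum at the reactant end of the path. The same saddle point carries a 20.6 kcal/mol barrier at ωB97M-V/def2-TZVP//B3LYP-D3(BJ)/ma-def2-SVP (with p functions on hydrogen) in a conductor-like polarizable continuum model of water, in electronic energy, above the minimum at the reactant end of the path.

How much of the bond change is done there? The three forming and breaking bonds have made 41% of their change in bond order at the transition state, on average: by that measure (under 40% early, over 60% late) it is central; where it lies on the way, in per cent of the stretch, is another measure.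

Now the sequence. Do the three bonds change together, or one after the other? Along the path N9-Cl1 changes before C7-N9. Along the path N9-Cl1 changes before C7-C6. The path runs in one stage.

I go on to the closing part of the stretch and look once more at C7, N9 and Cl1. On the computed path, 99% into the stretch of the path in which the bonds change, the electronic energy at B3LYP-D3(BJ)/ma-def2-SVP (with p functions on hydrogen) in a conductor-like polarizable continuum model of water stands at 29.3 kcal/mol below the minimum at the reactant end of the path; C7-N9 is 1.49 Å long (bond order 0.87), C7-C6 is 2.15 Å long (0.05), N9-Cl1 is 3.09 Å long (0.01).

The path goes on beyond the point at 99% of that stretch: the energy there is still 18.4 kcal/mol above the minimum at the product end of the path. The calculation assigns the step a reaction energy of -47.7 kcal/mol at B3LYP-D3(BJ)/ma-def2-SVP (with p functions on hydrogen) in a conductor-like polarizable continuum model of water, in electronic energy, between the minima at the two ends of the path. With the geometries unchanged, a better level, ωB97M-V/def2-TZVP, gives this step a reaction energy of -40.3 kcal/mol.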